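How far does the barrier of this step move between two kinds of calculation, and what do I allow for on a next step of its class?

Start with what stands on and next to the reacting atoms in the drawing: `N#CC[C:7]#[N+:2][S-:6].CC[C:8](C=O)=[CH2:3]>>CC[C@:8]1(C=O)[C:7](CC#N)=[N:2][S:6][CH2:3]1`. The step drawn here, read from left to right, is a 1,3-dipolar cycloaddition of a nitrile sulfide to an alkene.

In the molecule `N#CC[C:7]#[N+:2][S-:6]`, a chain runs from sulfur S6 through nitrogen N2 to carbon C7. S6 carries the formal negative charge and N2 the formal positive charge, and a triple bond joins N2 to C7. C7 holds one substituent, a cyanomethyl group: a methylene carbon bearing a cyano group, which takes no part in the bond changes as drawn. The partner `[CH2:3]=[C:8](C=O)CC` is an aldehyde with a carbon-carbon double bond between C8 and C3. C3 is a methylene end with two hydrogens. C8 is the substituted end: it carries an ethyl group and the formyl group, and the aldehyde carbon is attached directly to it.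

Now the changes. Two bonds form, C7-C8 and S6-C3. Each joins one end of the chain to one end of the double bond: C7 bonds to the substituted end C8, and S6 bonds to the methylene end C3. The C7-N2 triple bond drops to a double bond, and the C8-C3 double bond drops to a single bond.

The product `CC[C@@:8]1(C=O)[CH2:3][S:6][N:2]=[C:7]1CC#N` is a five-membered ring of three carbons, one nitrogen and one sulfur, with the formal charges gone. C8 now bears four carbon substituents and is drawn as a stereocentre, and C7 keeps the cyanomethyl group.

On geometries from B3LYP-D3(BJ)/def2-SVP throughout: electronic energies in the gas phase, with barriers from the complex of the two partners. The barriers here count from the complex to which the two molecules first bind: at B3LYP-D3(BJ)/def2-SVP it lies 11.4 kcal/mol below them, and from them the barrier would read -3.3 kcal/mol, a negative number. The depth of the complex is no sharp number here: in a double-zeta basis close partners borrow each other's basis functions, and that lowers both the complex and the transition state by a few kcal/mol against the separated molecules. 8.1 kcal/mol at B3LYP-D3(BJ)/def2-SVP, 9.8 kcal/mol at ωB97M-V/def2-TZVP: this step's barrier moves by +1.7 kcal/mol between the two. The 667 steps of its class computed alike show +2.8 kcal/mol in the median for that change, eight of ten between +1.7 kcal/mol and +4.0 kcal/mol: this step lies at the lower edge of that span. Add the class's median to a barrier at B3LYP-D3(BJ)/def2-SVP: in eight of ten or more of these steps the sum lay within 1.2 kcal/mol of the barrier at ωB97M-V/def2-TZVP; on a next step of the class allow for as much. For this step too the sum came within the allowance: 10.9 kcal/mol, 1.1 kcal/mol from its barrier at ωB97M-V/def2-TZVP; taken as it is, the barrier at B3LYP-D3(BJ)/def2-SVP misses that at ωB97M-V/def2-TZVP by 1.7 kcal/mol; this step is itself among the 667 steps counted.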